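`FC(F)(F)/[C:5]([CH:2]=[CH2:9])=[CH:3]/[CH:1]=[CH:6]\[CH3:8]>>FC(F)(F)[C:5](=[CH:2]/[CH3:9])/[CH:3]=[CH:1]\[CH:6]=[CH2:8]`

`CCOC(=O)/[C:5]([CH:2]=[CH2:9])=[CH:3]/[CH:1]=[CH:6]\[CH3:8]>>CCOC(=O)[C:5](=[CH:2]/[CH3:9])/[CH:3]=[CH:1]\[CH:6]=[CH2:8]`

As drawn, from left to right, either reaction is a [1,7]-sigmatropic hydrogen shift.

The one change between the two structures is the group on C5: the trifluoromethyl member carries a trifluoromethyl group there, and the ethoxycarbonyl member carries an ethoxycarbonyl group, joined through its carbonyl carbon. The rest of the drawing is shared. Each starting material is an open-chain conjugated triene with a seven-carbon backbone running C9, C2, C5, C3, C1, C6, C8, where C9 is a methylene end and C8 is a methyl end. In both reactions the hydrogen H8 passes from one end of the backbone to the other: H8-C8 breaks and H8-C9 forms. The double bonds shift along the chain in the same step: C2-C9, C3-C5 and C1-C6 each drop to a single bond, while C5-C2, C1-C3 and C8-C6 each rise to a double bond. C5 forms no bond to H8, and the bond to the group on C5 stays intact. That group stands two bonds along the backbone from C9 and four from C8. Each product is an open-chain triene as well, with a methyl group at C9, a methylene end at C8, and the varied group still on C5.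

The level B3LYP-D3(BJ)/def2-SVP and the gas phase hold for every barrier here; the geometries come from B3LYP-D3(BJ)/def2-SVP for both kinds of energy, the harmonic frequencies from the same level; the zero of both barriers is the reactant at its lowest located minimum; which barrier is the lower is said only for gaps over 1.0 kcal/mol; a zero-point-corrected energy holds the electronic energy and the zero-point energy of the harmonic vibrations.

The trifluoromethyl member comes to a barrier of 22.2 kcal/mol in electronic energy, the ethoxycarbonyl member to one of 20.7 kcal/mol; the ethoxycarbonyl member's is the lower by 1.5 kcal/mol.

In the zero-point-corrected energy the barrier is 19.7 kcal/mol for the trifluoromethyl member and 18.3 kcal/mol for the ethoxycarbonyl member; between the two lies a gap of 1.4 kcal/mol, the ethoxycarbonyl member being the lower.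

With the change of the kind of energy the trifluoromethyl member's barrier moves by -2.5 kcal/mol and the ethoxycarbonyl member's by -2.4 kcal/mol; the gap, the ethoxycarbonyl member's barrier less the trifluoromethyl member's, goes from -1.5 kcal/mol to -1.4 kcal/mol: a move of 0.1 kcal/mol.

Taking the counted pairs of the class together, 164 pairs of 66 reactions, the same change of the kind of energy moves a barrier by 2.6 kcal/mol in the median and a pair's gap by 0.1 kcal/mol, sizes without sign; eight of ten gaps move by 0.2 kcal/mol or less; counted over the 102 pairs whose gap is called in electronic energy: the same order in the zero-point-corrected energy in 97, the other order in none, too close to call in 5; the count holds this pair too.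

For a further pair of this class, what the gap is in electronic energy serves as the estimate in the zero-point-corrected energy, and 0.2 kcal/mol is what eight of ten keep within; the barriers themselves move at least twice as far: 2.6 kcal/mol in the median against 0.1 kcal/mol; how true the harmonic treatment is lies outside these numbers.

This pair's own move of the gap, 0.1 kcal/mol, lies within the 0.2 kcal/mol of eight in ten; and the order stands: the lower barrier is the ethoxycarbonyl member's in electronic energy and in the zero-point-corrected energy.

How often such an estimate holds was counted on some computed cases of the class; for further cases it may hold less often.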